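`N#CC[C:5]1=[C:9](Cl)[CH2:4][S:2](=O)(=O)[CH2:3]1`

Two bonds have to be broken, C4-S2 and C3-S2, and three carbon-carbon bonds change their order, C4-C9, C5-C3 and C9-C5, in the reaction `N#CC[C:5]1=[C:9](Cl)[CH2:4][S:2](=O)(=O)[CH2:3]1>>N#CC[C:5]([C:9](Cl)=[CH2:4])=[CH2:3].O=[S:2]=O`. As drawn, from left to right, this step is a cheletropic loss of sulfur dioxide from a 3-sulfolene to a diene. The reactant `N#CC[C:5]1=[C:9](Cl)[CH2:4][S:2](=O)(=O)[CH2:3]1` is a ring of five atoms, with S2, C3, C5, C9 and C4 in that sequence around the ring. S2 is a sulfone sulfur: it carries two oxygen atoms, each drawn with a double bond, and its two other bonds go to the methylene carbons C3 and C4. The remaining two ring atoms, C5 and C9, are joined by the one carbon-carbon double bond of the ring. C9 bears a chlorine atom. C5 bears a cyanomethyl group, a methylene carbon with a cyano group on it. Neither C5 nor C9 carries a hydrogen atom. C3 is bonded to C5 and C4 is bonded to C9, so each methylene carbon has a different substituted carbon as its neighbour: C4 stands next to the carbon with the chlorine atom, C3 next to the carbon with the cyanomethyl group. The two bonds to sulfur therefore differ in what stands next to them. As C4-S2 and C3-S2 break, S2 leaves with its two oxygen atoms as sulfur dioxide `O=[S:2]=O`, and one molecule becomes two. The four remaining carbon atoms stay bonded in the chain C3, C5, C9, C4. C4-C9 rises to a double bond, C5-C3 rises to a double bond, and C9-C5 drops to a single bond. No bond forms between atoms that are unbonded in the reactant: every carbon-carbon link of the diene already stands in the ring. The diene `[CH2:4]=[C:9](Cl)[C:5](=[CH2:3])CC#N` has C3 and C4 as its methylene ends, each with its two hydrogen atoms, and C5 and C9 as its inner atoms. The cyanomethyl group stays on C5 and the chlorine atom stays on C9. How far have C4-S2 and C3-S2 come at the saddle point of this step? At B3LYP-D3(BJ)/def2-SVP in the gas phase: electronic energies, counted from the minimum at the reactant end of the path; a bond's progress is the share made of its change in Wiberg bond order between the path's two ends. The barrier comes to 20.3 kcal/mol, the reaction energy to -0.1 kcal/mol. At the saddle point C4-S2 measures 2.23 Å (bond order 0.39) and C3-S2 measures 2.38 Å (bond order 0.31). The 408 steps of its class, computed alike, have a median of 54% for how far the two breaking bonds have come at the saddle point, and eight of ten lie between 50% and 58%; here it is 54% on the mean: this step lies inside that span. Halved at the median of their reaction energies, +1.1 kcal/mol, these steps show a median of 54% at the saddle points of the half with the lower reaction energies and of 55% in the other half: within a point of each other: in this class the two halves do not part; this step is of the half with the lower reaction energies. Three classes, computed alike and ordered by their median reaction energies, each with that median and, behind it, the median of how far the bonds have come at its saddle points: a Diels-Alder reaction, 3,848 steps: -34.9 kcal/mol, 35%; a Claisen-type [3,3]-sigmatropic rearrangement of an allyl vinyl or allyl aryl ether, sulfide or amine, 2,117 steps: -16.3 kcal/mol, 44%; this step's class, 408 steps: +1.1 kcal/mol, 54%. Within 4 points of the median of this step's class: there lie eight of ten or more of its steps, and so much a next step of the class has to allow for. The def2-SVP basis is too small for the bonds of oxidised sulfur. On the same geometries the more reliable ωB97M-V/def2-TZVP gives this step a barrier of 34.0 kcal/mol and a reaction energy of +13.0 kcal/mol. In electronic energy the step is therefore uphill, not downhill. At ωB97M-V/def2-TZVP the median reaction energy for this step's class would be about +14 kcal/mol in place of +1.1 kcal/mol.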